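I start with what is drawn. The dipole is `[S-:2][N+:9]#[C:1]c1ccc(Cl)cc1`: a para-chlorophenyl group on C1, then N9, then S2 at the end. It is the same in both members. The alkyne is the part that changes. The difluoromethyl member has `C[C:4]#[C:6]C(F)F`, and the methylthio member has `C[C:4]#[C:6]SC`. I read off the ends of the triple bond. C4 carries a methyl group in both. C6 carries the group that varies. Two bonds form in this step. C1-C6 forms. S2-C4 forms. The varied group stands directly on an atom that takes a new bond, and that bond comes from the aryl-bearing carbon of the dipole.

Now the expectation from the structures alone. The forecaster reasoned that this dipole would pair best with an alkyne whose empty orbital had been pulled down. The forecaster argued that the two fluorines would do that pulling through the bonds, with no lone pair to feed the triple bond. The sulfur lone pair of the methylthio group should instead feed the triple bond and worsen the match. The forecaster judged that this donor would also make the alkyne harder to bend. The forecaster expected the difluoromethyl member to have the lower barrier. It also guessed how wide the gap between the two barriers would be.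

Unless something else is named, an energy here is an electronic energy at ωB97M-V/def2-TZVP on geometries from B3LYP-D3(BJ)/def2-SVP in the gas phase, and a barrier is counted from the complex of the two partners. The blind forecast that the difluoromethyl member would have the lower barrier holds: the barrier in electronic energy above the complex of the two partners at ωB97M-V/def2-TZVP//B3LYP-D3(BJ)/def2-SVP in the gas phase for the methylthio member, 18.4 kcal/mol, is higher than that for the difluoromethyl member, 17.3 kcal/mol. On the width of the gap, the blind forecast of 2.5 kcal/mol for the gap by which the difluoromethyl member would lie below the other, both barriers taken in electronic energy above the complex of the two partners at ωB97M-V/def2-TZVP//B3LYP-D3(BJ)/def2-SVP in the gas phase, came out 1.4 kcal/mol too large, which counts as a hit. For my own ledger, the barrier in electronic energy above the complex of the two partners at ωB97M-V/def2-TZVP//B3LYP-D3(BJ)/def2-SVP in the gas phase of the difluoromethyl member lies 1.1 kcal/mol below that of the methylthio member.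

Now I look at each transition state. By bond order is meant the Wiberg bond order in the IAO basis, by charge the IAO charge, at B3LYP-D3(BJ)/def2-SVP. The varied group stands on C6. The bond to ask about is C1-C6. The partner bond to ask about then is S2-C4. I take the two distances and the charges on the two ends of the dipole. The two members are about the same in the C1-C6 distance, the S2-C4 distance, the charge on C1 and the charge on S2, all at the transition state.

Next, how evenly do the two bonds change in each member? S2-C4 and C1-C6 are about equally far along at the transition state of the difluoromethyl member, and S2-C4 and C1-C6 are about equally far along at the transition state of the methylthio member. And where on the path do they stand? The transition state is early in both members.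

Then the end of the step. Both products are drawn as a five-membered ring. The reaction energy in electronic energy between the minima at the two ends of the path at ωB97M-V/def2-TZVP//B3LYP-D3(BJ)/def2-SVP in the gas phase for the difluoromethyl member, -80.9 kcal/mol, is lower than that for the methylthio member, -77.7 kcal/mol.

I still need what differs at the transition state. That leaves the two alkyne carbons. C6 bears the varied group. The charge on C6 at the transition state of the difluoromethyl member, -0.16 e, is more positive than that at the transition state of the methylthio member, -0.28 e. C4 stands across the triple bond with its methyl group. The charge on C4 at the transition state of the difluoromethyl member, 0.02 e, is more positive than that at the transition state of the methylthio member, -0.04 e. Does the charge on C4 go along with the barrier here? In this pair the lower barrier in electronic energy above the complex of the two partners at ωB97M-V/def2-TZVP//B3LYP-D3(BJ)/def2-SVP in the gas phase goes with the more positive charge on C4 at the transition state.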